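The bonds to be made and broken are named by the labels of the reaction `C[BH-:7](C)[N+:5](c1cccc(F)c1)=[CH2:1]>>C[B:7](C)[N:5](c1cccc(F)c1)[CH3:1]`: H7-C1 forms and B7-H7 breaks. The step drawn here, read from left to right, is a hydride shift from boron to carbon in the Lewis adduct of a borane and an imine. The step starts from the Lewis adduct of the borane and the imine, and the B-N bond stays; the saddle point and the path are computed here for that adduct alone, in the gas phase. The reactant is one molecule with formal charges on two neighbouring atoms. B7 bears the formal negative charge and four substituents: two methyl groups, H7 and N5. N5 bears the formal positive charge and three partners: B7, a phenyl ring with a fluorine meta to N5, and C1, a methylene end joined to N5 by a double bond. In the product, C1 carries three hydrogens, the former H7 among them, and is a methyl group on N5; C1-N5 drops to a single bond. B7 holds three substituents, the two methyl groups and N5, and neither B7 nor N5 has a formal charge in this structure. Every barrier is taken from the reactant at its lowest located minimum; a solvent model enters by single points alone, on the geometries optimised in the gas phase; all barriers rest on electronic energies from B3LYP-D3(BJ)/def2-SVP. For this step the calculation gives a barrier of 24.5 kcal/mol in the gas phase and of 25.5 kcal/mol in a conductor-like polarizable continuum model of toluene, and the shift is +1.0 kcal/mol. Looking at all 108 counted steps of this class, the shift of the barrier has +1.4 kcal/mol as its median and +1.0 kcal/mol to +1.8 kcal/mol as the span of eight in ten; this step belongs to those counted and lies at the lower edge of that span. For a further step that belongs to this class, the estimate of the barrier in the conductor-like model of toluene is the value in the gas phase plus 1.4 kcal/mol, in most cases within 0.4 kcal/mol, the span's greatest distance from the median; that margin is on the change of medium alone. Taking this step as the case, 24.5 kcal/mol plus 1.4 kcal/mol is 25.9 kcal/mol; in the conductor-like model of toluene the calculation finds 25.5 kcal/mol, and that leaves 0.4 kcal/mol, inside the margin; the barrier in the gas phase, left as it is, lies 1.0 kcal/mol from the value computed in the conductor-like model of toluene.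

How often such an estimate holds was counted on some computed cases of the class; for further cases it may hold less often.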